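The forecaster thought at once of a carbon placed between a bromine and an ether oxygen. Here is the step as drawn: `CCC[N:7](C)C.CO[CH2:5][Br:9]>>CCC[N+:7](C)(C)[CH2:5]OC.[Br-:9]`. The step drawn here, read from left to right, is a Menshutkin reaction (an amine with an alkyl halide). Partner A is `CCC[N:7](C)C`, which bears N7, and partner B is `CO[CH2:5][Br:9]`, which bears C5 and Br9.

Read the drawn structures with me. N7 carries a propyl group and two methyl groups. C5 carries Br9 and the oxygen of a methoxy group. N7-C5 forms and C5-Br9 breaks. On the right you see N7 with a formal positive charge, and you see Br9 as bromide.

What should the oxygen do to that carbon? The forecaster reasoned that an oxygen lone pair would stabilize positive charge developing at C5. It reasoned that the same lone pair would weaken C5-Br9 by partial donation into its antibonding orbital. This substrate should then show strongly enhanced reactivity beside an ordinary primary alkyl bromide. And the attacking partner? The forecaster judged the nitrogen with its three alkyl groups to be a good nucleophile.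

How high should the climb be? The forecaster assumed that the surrounding medium would stabilize the separating charges. With the help of the oxygen the barrier should be low, in the range of reactions that run fast at room temperature.

What shape should the transition state have? The forecaster pictured C5-Br9 as stretched considerably and N7-C5 as still fairly long and partly formed. It concluded that both bonds would be roughly equally changed and that the transition state would be central.

Now you can turn to the calculation. How does the path run? Along the path the bonds change in one stage. For the energies that come next, barriers are counted from the separated molecules; the geometries were optimised in that medium too; unless something else is named they are given in electronic energy, in a conductor-like polarizable continuum model of acetonitrile, at ωB97M-V/def2-TZVP//B3LYP-D3(BJ)/ma-def2-SVP (with p functions on hydrogen). Begin with the two ends of the step, which stand apart by a reaction energy in electronic energy between the separate, relaxed molecules of the two sides at ωB97M-V/def2-TZVP//B3LYP-D3(BJ)/ma-def2-SVP (with p functions on hydrogen) in a conductor-like polarizable continuum model of acetonitrile that comes to -24.0 kcal/mol. And how high is the pass between them? The calculation gives a barrier of 2.5 kcal/mol in electronic energy above the separated molecules at ωB97M-V/def2-TZVP//B3LYP-D3(BJ)/ma-def2-SVP (with p functions on hydrogen) in a conductor-like polarizable continuum model of acetonitrile. The blind forecast of 13.0 kcal/mol for the barrier in electronic energy above the separated molecules at ωB97M-V/def2-TZVP//B3LYP-D3(BJ)/ma-def2-SVP (with p functions on hydrogen) in a conductor-like polarizable continuum model of acetonitrile lies 10.5 kcal/mol over the calculated value.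

What does it cost to bring the two molecules into the shape they have at the top? Here, the electronic distortion energy of partner A at B3LYP-D3(BJ)/ma-def2-SVP (with p functions on hydrogen) in a conductor-like polarizable continuum model of acetonitrile, 0.8 kcal/mol, is smaller than that of partner B, 4.8 kcal/mol. The contact between them answers with an electronic interaction energy of -6.9 kcal/mol between the two distorted partners at the transition state at B3LYP-D3(BJ)/ma-def2-SVP (with p functions on hydrogen) in a conductor-like polarizable continuum model of acetonitrile.

Which pairing of frontier orbitals is open to these partners? The gap from the HOMO of partner B to the LUMO of partner A at B3LYP-D3(BJ)/ma-def2-SVP (with p functions on hydrogen), 8.0 eV, is larger than the gap from the HOMO of partner A to the LUMO of partner B at B3LYP-D3(BJ)/ma-def2-SVP (with p functions on hydrogen), 4.9 eV. The two orbitals of the pairing that starts on the amine are the HOMO of partner A at -5.7 eV at B3LYP-D3(BJ)/ma-def2-SVP (with p functions on hydrogen) and the LUMO of partner B at -0.9 eV at B3LYP-D3(BJ)/ma-def2-SVP (with p functions on hydrogen).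

Now look at the geometry, one bond at a time. Take the bond that breaks. The computed path passes through C5-Br9 at 2.09 Å at the reactant end of the path and C5-Br9 at 2.42 Å at the transition state. The forecast of 2.45 Å for C5-Br9 is 0.03 Å longer than the calculated value and counts as a hit.

Next, take the bond that forms. The same path carries N7-C5 at 1.54 Å at the product end of the path and N7-C5 at 2.59 Å at the transition state. The forecast of 2.15 Å for N7-C5 is 0.44 Å shorter than the calculated value.

Where does the charge go? Before you answer, a word on terms: by bond order is meant the Wiberg bond order in the IAO basis, by charge the IAO charge, at B3LYP-D3(BJ)/ma-def2-SVP (with p functions on hydrogen). Between the partners, partner A has given up 0.11 e of charge at the transition state, and partner B has taken up 0.11 e of charge at the transition state. For the halogen the computed values are -0.27 e on Br9 at the reactant end of the path and -0.59 e on Br9 at the transition state. For the nitrogen they are -0.24 e on N7 at the reactant end of the path and -0.21 e on N7 at the transition state.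

That leaves the last question: how far have the bonds come? The optimised structure has N7-C5 with a bond order of 0.12 and C5-Br9 with a bond order of 0.50. N7-C5 has covered 10% of the way to its product bond order, and C5-Br9 has covered 40% of the way to its product bond order. So the bonds are less equally changed than the forecaster expected, with C5-Br9 ahead. The two forming and breaking bonds have made 25% of their change in bond order on average, with a synchronicity of 0.40 at the transition state. The blind forecast that the transition state would be central does not hold: this is an early transition state.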